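What do the drawn structures show before any energy is known? In `N#C[C:1]1=[CH:6][CH:3]=[CH:7]C1` a cyano group sits on C1, at one end of the chain C1, C6, C3, C7, and a methylene group links both ends into a five-membered ring. In `C[CH:9]=[O:8]` a methyl group sits on C9, which is doubly bonded to O8. The product `C[C@H:9]1[C@@:1]2(C#N)C[C@H:7]([CH:3]=[CH:6]2)[O:8]1` shows what has to happen. C1-C9 forms and C7-O8 forms. C1-C6 drops to a single bond, C3-C7 drops to a single bond, C9-O8 drops to a single bond, and C6-C3 rises to a double bond. The reacting atoms form a ring of six atoms at the exo transition state.

The forecaster reasoned that the cyano group pulls density from the diene while the carbonyl partner is itself poor in electrons. It reasoned that this pairing is mismatched, and it thought that the strong carbonyl pi bond would react sluggishly. The climb should therefore exceed that of a matched all-carbon case. For the energy of reaction it expected a gain from trading two pi bonds for two sigma bonds. The forecaster thought that the bicyclic frame, the lost conjugation with the cyano group and the quaternary bridgehead would eat into that gain.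

What must be fixed before a number means anything? Here the level is ωB97M-V/def2-TZVP//B3LYP-D3(BJ)/def2-SVP in the gas phase and the energies are given in electronic energy, unless something else is named; a barrier is counted from the separated molecules. For this saddle point the calculation finds a barrier in electronic energy above the separated molecules at ωB97M-V/def2-TZVP//B3LYP-D3(BJ)/def2-SVP in the gas phase that comes to 23.0 kcal/mol. The blind forecast of 30.0 kcal/mol for the barrier in electronic energy above the separated molecules at ωB97M-V/def2-TZVP//B3LYP-D3(BJ)/def2-SVP in the gas phase was 7.0 kcal/mol too high. The two sides of the reaction are separated by a reaction energy of -8.3 kcal/mol in electronic energy between the separate, relaxed molecules of the two sides at ωB97M-V/def2-TZVP//B3LYP-D3(BJ)/def2-SVP in the gas phase. As to that quantity, the blind forecast of -13.0 kcal/mol for the reaction energy in electronic energy between the separate, relaxed molecules of the two sides at ωB97M-V/def2-TZVP//B3LYP-D3(BJ)/def2-SVP in the gas phase was 4.7 kcal/mol too low.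

From where else can one count? Taking the other zero, the same saddle point has a barrier in electronic energy above the complex of the two partners at ωB97M-V/def2-TZVP//B3LYP-D3(BJ)/def2-SVP in the gas phase that comes to 27.9 kcal/mol. How far apart are the two zeros at the geometry's own level? There counted from the complex of the two partners the barrier in electronic energy at B3LYP-D3(BJ)/def2-SVP in the gas phase is 6.7 kcal/mol higher than counted from the separated molecules. One caution: in a basis of this size each partner borrows the other's basis functions once the two are close, which lowers the complex and the transition state by a few kcal/mol against the separated molecules (basis-set superposition).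

What do other levels say on the same geometries? Keeping the structures of the saddle point and of the minima on both sides as B3LYP-D3(BJ)/def2-SVP gave them, the barrier in electronic energy above the separated molecules in the gas phase is 20.3 kcal/mol at B3LYP-D3(BJ)/def2-SVP, 21.8 kcal/mol at M06-2X/6-311+G(d,p), 19.7 kcal/mol at M06-2X/6-31G(d), 22.7 kcal/mol at ωB97X-D/def2-SVP and 23.0 kcal/mol at ωB97M-V/def2-TZVP. One shift in detail: set against B3LYP-D3(BJ)/def2-SVP, ωB97X-D/def2-SVP//B3LYP-D3(BJ)/def2-SVP raises the barrier, counted from the separated molecules, by 2.4 kcal/mol, both in electronic energy in the gas phase.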